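`[CH2:3]=[N+:7]=[N-:8].N#CC[C:1]#[CH:5]>>N#CC[C:1]1=[CH:5][N:8]=[N:7][CH2:3]1`

`[CH2:3]=[N+:7]=[N-:8].c1coc([C:1]#[CH:5])n1>>c1coc([C:1]2=[CH:5][N:8]=[N:7][CH2:3]2)n1`

Taken from left to right as drawn, the one reaction is a 1,3-dipolar cycloaddition of a diazo compound to an alkyne and so is the other.

Same in both: the left-hand side holds the diazo compound, with its methylene end C3, central N7 (formal plus charge) and terminal N8 (formal minus charge), alongside a terminal alkyne whose C5 carries hydrogen and whose C1 carries the group. The right-hand side holds one molecule, built on a five-membered ring running C1, C5, N8, N7, C3. Two bonds form, the same pair in the cyanomethyl member and the oxazol-2-yl member: C3-C1 and N8-C5. Neither exists on the left. No pair of atoms bonded on the left is parted on the right. C1-C5 is a triple bond on the left and a double bond on the right, and C3-N7 drops to a single bond. The formal charges on N7 and N8 are gone on the right. One group is changed, and on both sides it sits directly on C1, an atom whose bonds change. In the cyanomethyl member, C1 is bonded to a methylene carbon, and that methylene carries the cyano group. In the oxazol-2-yl member, C1 is bonded to a carbon of an oxazole ring, the one between the ring oxygen and the ring nitrogen.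

Which member has the lower, that is the more negative, reaction energy is said only for differences above 1.0 kcal/mol; neither the kind of energy nor the medium changes: each number is an electronic reaction energy in the gas phase; one definition serves both members: right-hand side less left-hand side, taken between the separate, relaxed molecules of the two sides; the structures of reactants and products were optimised once, at B3LYP-D3(BJ)/def2-SVP, and both levels use them.

The reaction energies at B3LYP/def2-SVP are -50.9 kcal/mol (the cyanomethyl member) and -55.3 kcal/mol (the oxazol-2-yl member): a difference of 4.4 kcal/mol, and the oxazol-2-yl member lies lower.

At B3LYP-D3(BJ)/def2-SVP, -55.9 kcal/mol is computed as the reaction energy of the cyanomethyl member, -60.2 kcal/mol as that of the oxazol-2-yl member; the difference comes to 4.3 kcal/mol, and the lower value belongs to the oxazol-2-yl member.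

The oxazol-2-yl member's reaction energy less the cyanomethyl member's equals the energy of an exchange on paper, in which the oxazol-2-yl member's reaction runs forwards and the cyanomethyl member's backwards.

Putting B3LYP-D3(BJ)/def2-SVP in place of B3LYP/def2-SVP shifts the cyanomethyl member's reaction energy by -5.0 kcal/mol and the oxazol-2-yl member's by -4.9 kcal/mol; the difference reads -4.4 kcal/mol at B3LYP/def2-SVP and -4.3 kcal/mol at B3LYP-D3(BJ)/def2-SVP and so changes by 0.1 kcal/mol.

From 315 reactions of this class 329 pairs were formed and counted: signs aside, the median is 6.8 kcal/mol for a reaction energy's shift and 0.7 kcal/mol for a difference's change, and 1.7 kcal/mol bounds the change in eight pairs out of ten; for the 241 pairs that can be ranked at B3LYP/def2-SVP, the ranking at B3LYP-D3(BJ)/def2-SVP is the same in 218, reversed in 5 and too close to call in 18; this pair is part of that count.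

Given a further pair from this class, the difference at B3LYP/def2-SVP serves as the estimate at B3LYP-D3(BJ)/def2-SVP, to within 1.7 kcal/mol eight times out of ten; the ranking is kept in 218 of 241 ranked pairs; single reaction energies are shifted at least twice as much, 6.8 kcal/mol against 0.7 kcal/mol in the median; whether either level is right in itself, these counts do not say.

This pair: a change of 0.1 kcal/mol in the difference, within the 1.7 kcal/mol that covers eight pairs in ten; at B3LYP/def2-SVP as at B3LYP-D3(BJ)/def2-SVP, the lower reaction energy belongs to the oxazol-2-yl member.

How often such an estimate holds was counted on some computed cases of the class; for further cases it may hold less often.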